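A: In `COC(=O)[C:1]1=[CH:4]C[CH:5]=[CH:6]1.c1coc(C[CH:8]=[O:3])n1>>COC(=O)[C:1]1=[CH:6][C@@H:5]2C[C@H:4]1[O:3][C@H:8]2Cc1ncco1`, how high is the barrier, and how much does that number depend on the level of theory?

B: Start with the bonds. Two bonds form: C5-C8 closes between the ring carbon C5 and the carbonyl carbon C8, and C4-O3 closes between the ring carbon C4 and the carbonyl oxygen. Three drawn double bonds give way around them: C1-C4 drops to a single bond, C5-C6 drops to a single bond, and C8-O3 drops to a single bond. C6-C1 rises to a double bond. The ester group stays on C1, and the methylene carbon between C4 and C5 becomes a one-atom bridge in the product.

As drawn, from left to right, this step is a hetero-Diels-Alder reaction of a diene with a heterodienophile.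

At the saddle point the reacting atoms form a ring of six atoms, and the shape is exo. This saddle point and the minima on both sides were optimised at B3LYP-D3(BJ)/def2-SVP, and each other level here is a single point on those geometries. That leaves three questions open. How high is the saddle point above the separated molecules? Where does the product lie relative to them? And how far do these numbers differ from one level to the next?

Here the level is B3LYP-D3(BJ)/def2-SVP in the gas phase, energies are told in electronic energy and a barrier is measured from the separated molecules, save where something else is named. For the climb to the saddle point, the calculation finds a 16.1 kcal/mol barrier in electronic energy above the separated molecules at B3LYP-D3(BJ)/def2-SVP in the gas phase. The product `COC(=O)C1=C[C@@H]2C[C@H]1O[C@H]2Cc1ncco1` comes with a reaction energy that comes to -12.1 kcal/mol in electronic energy between the separate, relaxed molecules of the two sides at B3LYP-D3(BJ)/def2-SVP in the gas phase.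

Now keep the basis set and leave the dispersion term out. That single point yields a 24.4 kcal/mol barrier in electronic energy above the separated molecules at B3LYP/def2-SVP//B3LYP-D3(BJ)/def2-SVP in the gas phase. At B3LYP-D3(BJ)/def2-SVP, in electronic energy, the D3(BJ) dispersion term lowers the barrier, counted from the separated molecules, by 8.3 kcal/mol. On the product side, the same calculation has a reaction energy that comes to -4.8 kcal/mol in electronic energy between the separate, relaxed molecules of the two sides at B3LYP/def2-SVP//B3LYP-D3(BJ)/def2-SVP in the gas phase.

The remaining level changes both the functional and the basis set. Its single point yields a 20.4 kcal/mol barrier in electronic energy above the separated molecules at ωB97M-V/def2-TZVP//B3LYP-D3(BJ)/def2-SVP in the gas phase. Going from B3LYP-D3(BJ)/def2-SVP to ωB97M-V/def2-TZVP//B3LYP-D3(BJ)/def2-SVP, in electronic energy in the gas phase, raises the barrier, counted from the separated molecules, by 4.3 kcal/mol. For the product, this calculation has a reaction energy that comes to -14.1 kcal/mol in electronic energy between the separate, relaxed molecules of the two sides at ωB97M-V/def2-TZVP//B3LYP-D3(BJ)/def2-SVP in the gas phase.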